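What path does the reaction `[H]/[N:9]=[CH:5]/N.C/[N:1]=[CH:6]\[CH:3](C)N>>C[N:1](/[CH:6]=[C:3](\C)N)[CH:5](N)[NH2:9]` follow, how high is its barrier, and in what sequence do its bonds change?

The carbon C3 carries a methyl group, an amino group and H3, and it is bonded to the imine carbon C6. The imine nitrogen N1 on C6 bears a methyl group. In the other molecule, C5 carries an amino group and a hydrogen and is double-bonded to N9, which carries H on its own side of the reaction as a second reacting centre.

Two bonds form, N9-H3 and C5-N1, and C3-H3 breaks. C3-C6 rises to a double bond, while N1-C6 and C5-N9 each drop to a single bond. At the transition state the reacting atoms form a ring of six atoms: N1, C6, C3, H3, N9 and C5.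

From the structures one would expect the amino group on C3 to loosen C3-H3 and to favour the new double bond. The forecaster reasoned that the two nitrogens on C5 would make it a reluctant acceptor. The attack of N1 on C5 was therefore expected to fix the height of the barrier. The forecaster expected C5-N1 to be largely made before H3 moved. It reasoned that C3-H3 would change before N9-H3, because it mistakenly took N9, in fact a strongly basic amidine nitrogen that attack on C5 would make more basic still, to be too weakly basic at that stage to receive H3. The transition state should then lie late, and the path should run in two stages.

Now the path itself. What follows is electronic energy at B3LYP-D3(BJ)/def2-SVP in the gas phase wherever nothing else is named, with each barrier counted from the complex of the two partners. Charges are IAO charges and bond orders are Wiberg bond orders in the IAO basis.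

Look at N9-H3, C5-N1 and C3-H3: 1% into the stretch of the path in which the bonds change, the electronic energy at B3LYP-D3(BJ)/def2-SVP in the gas phase stands at 14.9 kcal/mol above the complex of the two partners; N9-H3 is 1.98 Å long (bond order 0.06), C5-N1 is 2.92 Å long (0.01), C3-H3 is 1.11 Å long (0.85).

Where does the transition state lie? The transition state lies at 47% of the stretch of the path in which the bonds change. On its position, the blind forecast that the transition state would be late does not hold: judged by how far the bond changes have come, the transition state is central.

How high is the climb? The calculation finds a 40.6 kcal/mol barrier in electronic energy above the complex of the two partners at B3LYP-D3(BJ)/def2-SVP in the gas phase. Beside it stands a 45.8 kcal/mol barrier in electronic energy above the complex of the two partners at ωB97M-V/def2-TZVP//B3LYP-D3(BJ)/def2-SVP in the gas phase. The blind forecast of 30.0 kcal/mol for the barrier in electronic energy above the complex of the two partners at B3LYP-D3(BJ)/def2-SVP in the gas phase was 10.6 kcal/mol too low.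

Do the bonds change together or one after the other? Along the path C5-N1 lags behind N9-H3. Along the path C3-H3 changes before C5-N1. For the two bonds to H3, the blind forecast that C3-H3 would change before N9-H3 along the path does not hold: along the path C3-H3 and N9-H3 change together. The forecast that the path would run in two stages does not hold: the path has a single stage.

Next, look at C5, N1 and H3: 76% into the stretch of the path in which the bonds change, the electronic energy at B3LYP-D3(BJ)/def2-SVP in the gas phase stands at 32.1 kcal/mol above the complex of the two partners; N9-H3 is 1.03 Å long (bond order 0.86), C5-N1 is 2.06 Å long (0.49), C3-H3 is 2.11 Å long (0.04).

At 76% of that stretch the path is not yet at its end: the energy there lies 25.5 kcal/mol above the minimum at the product end of the path. The calculation gives a 6.6 kcal/mol reaction energy in electronic energy between the minima at the two ends of the path at B3LYP-D3(BJ)/def2-SVP in the gas phase.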